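`F[B-:9](F)([CH2:8][CH:5]=[CH2:3])[N+:4](C1CCC1)=[CH2:1]>>F[B:9](F)[N:4](C1CCC1)[CH2:1][CH2:3][CH:5]=[CH2:8]`

`CC(C)[N+:4]([B-:9](F)(F)[CH2:8][CH:5]=[CH2:3])=[CH2:1]>>CC(C)[N:4]([B:9](F)F)[CH2:1][CH2:3][CH:5]=[CH2:8]`

Taken from left to right as drawn, each of the two reactions is a transfer of the allyl group from boron to the imine carbon within the adduct of an allylborane with an imine, over a ring of six, giving an aminoborane.

Same core in both, so I write it once: the cyclobutyl member and the isopropyl member use the same labels for the reacting atoms C1, C3, C5, C8, N4 and B9, and B9 keeps its two fluorines on both sides of the arrow. Left-hand side: B9 has a formal minus charge and is bonded to N4 and to C8 of an allyl chain, which runs C8, C5, C3 with its double bond between C3 and C5. N4 has a formal plus charge and a double bond to the methylene carbon C1. Right-hand side: a neutral aminoborane, with B9 bonded to N4 and no formal charges. N4 carries a four-carbon chain that runs C1, C3, C5, C8 and ends in a double bond. New on the right: C3-C1 forms. Gone: C8-B9 breaks. C5-C8 rises to a double bond, while C3-C5 and N4-C1 each drop to a single bond. The one changed group is on N4: a four-membered carbon ring in the cyclobutyl member, an isopropyl group in the isopropyl member. On both sides it is bonded directly to N4, an atom whose bonds change.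

The structures of reactants and products were optimised once, in the gas phase, and both media use them; the level B3LYP-D3(BJ)/def2-SVP and electronic energy are common to the four reaction energies; right-hand side less left-hand side, taken between the reactant and the product, each at its lowest located minimum: that is either member's reaction energy; lower means more negative or less positive, and a lower member is named only where the two differ by more than 1.0 kcal/mol. For the reaction energy in the gas phase the calculation returns -22.3 kcal/mol for the cyclobutyl member and -25.1 kcal/mol for the isopropyl member: the isopropyl member is lower in reaction energy by 2.8 kcal/mol. The cyclobutyl member has a reaction energy of -19.1 kcal/mol in a conductor-like polarizable continuum model of toluene, the isopropyl member one of -21.8 kcal/mol: the isopropyl member is lower in reaction energy by 2.7 kcal/mol. Subtracting the cyclobutyl member's reaction energy from the isopropyl member's gives the energy of a formal exchange: the isopropyl member's reaction forwards, the cyclobutyl member's backwards. As the medium changes, the cyclobutyl member's reaction energy shifts by +3.2 kcal/mol, the isopropyl member's by +3.3 kcal/mol: the difference goes from -2.8 kcal/mol to -2.7 kcal/mol, a change of 0.1 kcal/mol. The count for this class covers 182 pairs built from 134 reactions: by size, reaction energies shift by 3.0 kcal/mol in the median and differences change by 0.3 kcal/mol; eight in ten differences change by no more than 0.6 kcal/mol; for the 102 pairs that can be ranked in the gas phase, the ranking in the conductor-like model of toluene is the same in 95, reversed in none and too close to call in 7; the pairs counted for the class include this pair. For a pair of the class that was not counted, no correction is applied: the difference in the gas phase is taken over in the conductor-like model of toluene, and eight times out of ten that misses by 0.6 kcal/mol or less; of the 102 ranked pairs the ranking survives in 95; single reaction energies are shifted at least twice as much, 3.0 kcal/mol against 0.3 kcal/mol in the median; what is measured is the change of medium, not the error of the continuum model. Held against that rule, this pair's difference changes by 0.1 kcal/mol, within the rule's 0.6 kcal/mol; and the isopropyl member keeps the lower reaction energy from the gas phase to the conductor-like model of toluene.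

How often such an estimate holds was counted on some computed cases of the class; for further cases it may hold less often.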